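What can be read off the drawing comes first, and nothing else yet. The ethyl member is `CC[N+:9](=[CH2:5])[O-:1].C[C:2]#[C:3]c1ccccn1>>CC[N:9]1[CH2:5][C:3](c2ccccn2)=[C:2](C)[O:1]1`, and the cyclopropyl member is `C1CC1[N+:9](=[CH2:5])[O-:1].C[C:2]#[C:3]c1ccccn1>>C[C:2]1=[C:3](c2ccccn2)[CH2:5][N:9](C2CC2)[O:1]1`. In both, N9 carries the formal positive charge, O1 carries the formal negative charge, and C5 is a methylene end joined to N9 by a double bond. On the other molecule, C3 and C2 are the two ends of a triple bond; C3 bears the pyridyl ring and C2 bears a methyl group. The new bonds are C5-C3 and O1-C2. A ring closes through N9.

The one change is the group on N9, ethyl against cyclopropyl. Where does it sit relative to the reacting atoms? N9 gains no new bond, and it stands next to C5 and O1, which each gain one. What could a group do from that position?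

The forecaster reasoned that a group on N9 would act through its electronic push on the nitrone. It argued that weak donation through the cyclopropyl ring bonds and a slightly weaker inductive release would pull in opposite directions and largely cancel. The forecaster judged the two groups to be alike in size at N9. It concluded that the two barriers should come out about the same, and it guessed a figure for the gap between them.

What follows is electronic energy at ωB97M-V/def2-TZVP on geometries from B3LYP-D3(BJ)/def2-SVP in the gas phase, with each barrier counted from the separated molecules, wherever nothing else is named. On the comparison of the two barriers, the blind forecast that the two barriers would come out about the same does not hold: the barrier in electronic energy above the separated molecules at ωB97M-V/def2-TZVP//B3LYP-D3(BJ)/def2-SVP in the gas phase for the ethyl member, 10.5 kcal/mol, is lower than that for the cyclopropyl member, 12.6 kcal/mol. The blind forecast of 0.5 kcal/mol for the gap between the two barriers in electronic energy above the separated molecules at ωB97M-V/def2-TZVP//B3LYP-D3(BJ)/def2-SVP in the gas phase came out 1.6 kcal/mol too small. With the cyclopropyl group on N9, the barrier in electronic energy above the separated molecules at ωB97M-V/def2-TZVP//B3LYP-D3(BJ)/def2-SVP in the gas phase of the cyclopropyl member lies 2.1 kcal/mol above that of the ethyl member.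

The next thing to know is the state of the bonds at each saddle point. The charges are IAO charges and the bond orders are of Wiberg's kind, in the IAO basis, at B3LYP-D3(BJ)/def2-SVP. N9 is joined to both C5 and O1. The bonds to ask about are C5-C3 and O1-C2: is either of them further along than its partner, in either member? C5-C3 and O1-C2 are about equally far along at the transition state of the ethyl member, and at the transition state of the cyclopropyl member, C5-C3 and O1-C2 are about equally far along. Where on the path do the two saddle points stand? The transition state is early in both members.

That leaves the size of each bond's progress and the charges on the four atoms that gain a bond: do these differ between the members? Set side by side, the two members are about the same in the share of its change in bond order that C5-C3 has made, the share of its change in bond order that O1-C2 has made, the charge on C5, the charge on O1, the charge on C3 and the charge on C2, all at the transition state.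

The step ends in a five-membered ring. What is the energy of the step from end to end? The reaction energy in electronic energy between the separate, relaxed molecules of the two sides at ωB97M-V/def2-TZVP//B3LYP-D3(BJ)/def2-SVP in the gas phase for the ethyl member, -54.7 kcal/mol, and that for the cyclopropyl member, -55.2 kcal/mol, are about the same.

A sceptic also asks for a second value of each barrier, from the method that supplied the geometries. The barrier in electronic energy above the separated molecules at B3LYP-D3(BJ)/def2-SVP in the gas phase for the ethyl member, 5.4 kcal/mol, is lower than that for the cyclopropyl member, 7.9 kcal/mol.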